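`C[C:1](=[CH2:4])[C:6](Cl)=[CH2:2].FC(F)C[CH:3]=[O:8]`

The ring in which the bonds change has six atoms at the saddle point, C4, C1, C6, C2, O8 and C3, and its atoms come from both molecules of this step: `C[C:1](=[CH2:4])[C:6](Cl)=[CH2:2].FC(F)C[CH:3]=[O:8]>>C[C:1]1=[C:6](Cl)[CH2:2][O:8][C@H:3](CC(F)F)[CH2:4]1`.

As drawn, from left to right, this step is a hetero-Diels-Alder reaction of a diene with a heterodienophile.

What changes around that ring? C4-C3 and C2-O8 are the two new bonds. C1-C6 rises to a double bond. C4-C1 drops to a single bond, C6-C2 drops to a single bond, and C3-O8 drops to a single bond as well. The methyl group stays on C1, the chlorine on C6 and the difluoroethyl chain on C3. The transition state of this step is exo.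

Where do the structures come from? The saddle point and the minima on both sides were optimised at B3LYP-D3(BJ)/def2-SVP, and every other level here is a single point on those geometries. What does each of those levels do to the barrier, and what barrier does each one give?

Energies are given in electronic energy at B3LYP-D3(BJ)/def2-SVP in the gas phase and a barrier is counted from the separated molecules, unless something else is named.

Start with the level that keeps the basis set of the optimisation. With B3LYP-D3(BJ)/def2-SVP as the reference, PBE0-D3(BJ)/def2-SVP//B3LYP-D3(BJ)/def2-SVP gives a barrier, counted from the separated molecules, that is 1.4 kcal/mol lower, in electronic energy in the gas phase.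

Now comes a change of basis set. With B3LYP-D3(BJ)/def2-SVP as the reference, B3LYP/6-31G(d)//B3LYP-D3(BJ)/def2-SVP gives a barrier, counted from the separated molecules, that is 6.3 kcal/mol higher, in electronic energy in the gas phase (this shift includes the effect of dropping the dispersion correction).

Two levels remain, and they share one basis set. With B3LYP-D3(BJ)/def2-SVP as the reference, M06-2X/6-311+G(d,p)//B3LYP-D3(BJ)/def2-SVP gives a barrier, counted from the separated molecules, that is 5.6 kcal/mol higher, in electronic energy in the gas phase. With B3LYP-D3(BJ)/def2-SVP as the reference, ωB97X-D/6-311+G(d,p)//B3LYP-D3(BJ)/def2-SVP gives a barrier, counted from the separated molecules, that is 6.2 kcal/mol higher, in electronic energy in the gas phase.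

How high is the barrier itself, taken in the same sequence of levels? The optimisation's own level gives the step a 20.1 kcal/mol barrier in electronic energy above the separated molecules at B3LYP-D3(BJ)/def2-SVP in the gas phase. The first single point brings an 18.7 kcal/mol barrier in electronic energy above the separated molecules at PBE0-D3(BJ)/def2-SVP//B3LYP-D3(BJ)/def2-SVP in the gas phase. Next comes a 26.4 kcal/mol barrier in electronic energy above the separated molecules at B3LYP/6-31G(d)//B3LYP-D3(BJ)/def2-SVP in the gas phase. The pair with the shared basis set opens with a 25.7 kcal/mol barrier in electronic energy above the separated molecules at M06-2X/6-311+G(d,p)//B3LYP-D3(BJ)/def2-SVP in the gas phase. Beside it stands a 26.3 kcal/mol barrier in electronic energy above the separated molecules at ωB97X-D/6-311+G(d,p)//B3LYP-D3(BJ)/def2-SVP in the gas phase.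

What separates the two sides of the drawn reaction, the two molecules on the left and the ring on the right? The optimisation's own level assigns the step a reaction energy that comes to -32.9 kcal/mol in electronic energy between the separate, relaxed molecules of the two sides at B3LYP-D3(BJ)/def2-SVP in the gas phase. The first single point brings a reaction energy that comes to -41.5 kcal/mol in electronic energy between the separate, relaxed molecules of the two sides at PBE0-D3(BJ)/def2-SVP//B3LYP-D3(BJ)/def2-SVP in the gas phase. Next comes a reaction energy that comes to -27.2 kcal/mol in electronic energy between the separate, relaxed molecules of the two sides at B3LYP/6-31G(d)//B3LYP-D3(BJ)/def2-SVP in the gas phase. The pair with the shared basis set opens with a reaction energy that comes to -33.8 kcal/mol in electronic energy between the separate, relaxed molecules of the two sides at M06-2X/6-311+G(d,p)//B3LYP-D3(BJ)/def2-SVP in the gas phase. Beside it stands a reaction energy that comes to -32.8 kcal/mol in electronic energy between the separate, relaxed molecules of the two sides at ωB97X-D/6-311+G(d,p)//B3LYP-D3(BJ)/def2-SVP in the gas phase.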